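The step as drawn is `c1ccc([C:8]2=[C:3](c3ncco3)[CH2:1][N:4]=[N:9][CH2:5]2)cc1>>c1ccc([C:8]([C:3](c2ncco2)=[CH2:1])=[CH2:5])cc1.[N:4]#[N:9]`.

The step drawn here, read from left to right, is a retro-Diels-Alder loss of dinitrogen from a 3,6-dihydropyridazine to a diene.

The reactant is a six-membered ring of four carbons and two nitrogens, and its two substituents stand on the ring's carbon-carbon double bond, C3-C8. C3 bears an oxazole ring, joined through the oxazole carbon that lies between that ring's nitrogen and its oxygen. C8 bears a phenyl group. Each of these two alkene carbons is bonded to one methylene carbon of the ring: C3 to C1, and C8 to C5. C1 and C5 each carry two hydrogens and no substituent. C1 is also bonded to N4 and C5 to N9, and a double bond joins N4 to N9. Two bonds break in the drawing, both of them carbon-nitrogen bonds: C1-N4 breaks, and C5-N9 breaks. The drawing has no bond forming between atoms that are unbonded in the reactant. C1-C3 rises to a double bond, and C8-C5 rises to a double bond. C3-C8 drops to a single bond. N9-N4 rises to a triple bond. The two products are dinitrogen, made up of N4 and N9, and an open-chain diene with the carbon sequence C1, C3, C8, C5, in which C1 and C5 are the terminal methylene ends.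

All barriers rest on electronic energies from B3LYP-D3(BJ)/def2-SVP; the zero of every barrier is the reactant at its lowest located minimum; no structure was relaxed in a solvent model: each such model acts on the gas-phase geometries as they are.

The barrier of this step is 12.4 kcal/mol in the gas phase, 14.5 kcal/mol in a conductor-like polarizable continuum model of acetonitrile, and the shift is +2.1 kcal/mol.

Across the 345 steps counted in this class, a median shift of +1.9 kcal/mol is found, and a span of +0.8 kcal/mol to +2.3 kcal/mol for eight of ten; this step belongs to those counted and lies within that span.

Turning to a further step of this class, the barrier in the gas phase plus 1.9 kcal/mol serves as the estimate of the one in the conductor-like model of acetonitrile; that estimate has a margin of 1.1 kcal/mol, the farthest that the span runs from its median; the margin is on the shift alone, not on how true the continuum model is; more than half of the median shift is margin here (1.1 kcal/mol of 1.9 kcal/mol): the direction carries to a further step, the size much less so.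

Taking this step as the case, 12.4 kcal/mol plus 1.9 kcal/mol is 14.3 kcal/mol; computed in the conductor-like model of acetonitrile, the barrier is 14.5 kcal/mol, a distance of 0.2 kcal/mol, inside the margin; with nothing added the gap would be 2.1 kcal/mol.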